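`CN(C)C(=O)c1ccc[n:5]c1.CO[CH2:6][Br:8]`

Which bonds change when this pyridine amide meets this bromomethyl ether, where does the transition state lie, and how high is the barrier?

In the first partner, N5 is the nitrogen of a six-membered ring, and one ring carbon separates it from the carbon that bears the dimethylamide group. In the second partner, C6 is a methylene carbon that carries Br8 and the oxygen of a methoxy group. The reaction as drawn is `CN(C)C(=O)c1ccc[n:5]c1.CO[CH2:6][Br:8]>>CO[CH2:6][n+:5]1cccc(C(=O)N(C)C)c1.[Br-:8]`. Two bonds change: N5-C6 forms and C6-Br8 breaks. The step drawn here, read from left to right, is a Menshutkin-type alkylation of an azine at nitrogen by an alkyl halide.

From the structures one would expect the lone pair of N5 to attack C6 as Br8 departs. The forecaster reasoned that no intermediate could exist, since C6 would carry no cation able to live on its own. The forecaster concluded that bond breaking and bond forming would be coupled in a single event, and that the path would run in one stage. The forecaster reasoned that the oxygen on C6 would donate into the orbital emptying there. That donation should loosen C6-Br8 and let it change before N5-C6. The forecaster judged that the transition state would sit in the centre of the path. The forecaster argued that the oxygen and the good leaving group would lower the barrier. The amide group should weaken N5 as a nucleophile and raise the barrier somewhat. The forecaster concluded that the barrier should lie below that of an unactivated alkyl bromide, but that the weakened nucleophile should keep it from being trivial.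

Now to the path itself, from the reactant end onward. What follows is electronic energy at B3LYP-D3(BJ)/ma-def2-SVP (with p functions on hydrogen) in a conductor-like polarizable continuum model of acetonitrile wherever nothing else is named, with each barrier counted from the complex of the two partners; the geometries were optimised in that medium too. The bond orders are of Wiberg's kind, in the IAO basis.

The atoms to watch are N5, C6 and Br8. At 2% of the stretch of the path in which the bonds change the electronic energy at B3LYP-D3(BJ)/ma-def2-SVP (with p functions on hydrogen) in a conductor-like polarizable continuum model of acetonitrile is 3.8 kcal/mol above the complex of the two partners, with N5-C6 at 2.86 Å (bond order 0.03), C6-Br8 at 2.15 Å (0.76).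

Where does the transition state lie? The transition state lies at 38% of the stretch of the path in which the bonds change. The blind forecast that the transition state would be central does not hold: the two forming and breaking bonds have made 36% of their change in bond order at the transition state, on average: by that measure (under 40% early, over 60% late) it is early; where it lies on the way, in per cent of the stretch, is another measure.

How high does that saddle point stand? The calculation arrives at a 9.6 kcal/mol barrier in electronic energy above the complex of the two partners at ωB97M-V/def2-TZVP//B3LYP-D3(BJ)/ma-def2-SVP (with p functions on hydrogen) in a conductor-like polarizable continuum model of acetonitrile. The path itself shows a 6.8 kcal/mol barrier in electronic energy above the complex of the two partners at B3LYP-D3(BJ)/ma-def2-SVP (with p functions on hydrogen) in a conductor-like polarizable continuum model of acetonitrile. The blind forecast of 15.0 kcal/mol for the barrier in electronic energy above the complex of the two partners at B3LYP-D3(BJ)/ma-def2-SVP (with p functions on hydrogen) in a conductor-like polarizable continuum model of acetonitrile lies 8.2 kcal/mol over the calculated value.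

Do the two bonds change together or one after the other? C6-Br8 is further along than N5-C6 at the transition state. C6-Br8 is half changed at 34% of the stretch of the path in which the bonds change, and N5-C6 is half changed at 67% of that stretch. The blind forecast that C6-Br8 would change before N5-C6 along the path holds: along the path N5-C6 lags behind C6-Br8.

That leaves the form of the path as a whole. The forecast that the path would run in one stage holds: along the path the bonds change in one stage.

The same three atoms, N5, C6 and Br8, close the account of the path. At 75% of the stretch of the path in which the bonds change the electronic energy at B3LYP-D3(BJ)/ma-def2-SVP (with p functions on hydrogen) in a conductor-like polarizable continuum model of acetonitrile is 0.1 kcal/mol below the complex of the two partners, with N5-C6 at 1.95 Å (bond order 0.53), C6-Br8 at 3.06 Å (0.07). At 75% of that stretch the path is not yet at its end: the energy there lies 18.5 kcal/mol above the minimum at the product end of the path. The calculation finds a -18.6 kcal/mol reaction energy in electronic energy between the minima at the two ends of the path at B3LYP-D3(BJ)/ma-def2-SVP (with p functions on hydrogen) in a conductor-like polarizable continuum model of acetonitrile.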